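How high is the barrier for `Clc1cc(O)cc(Cl)c1[C@@H](CC[C@@H]([N:4](CCC[CH2:9][Br:1])C)c1c(cc(O)cc1Cl)Cl)NC>>[C@H](c1c(Cl)cc(O)cc1Cl)(CC[C@@H]([N+:4]1(C)CCC[CH2:9]1)c1c(cc(O)cc1Cl)Cl)NC.[Br-:1]`, and how long are N4-C9 and C9-Br1 at the saddle point?

The first thing the forecaster thought was that a neutral molecule would turn into an ion pair in the gas phase, with nothing there to stabilise the growing charges. It reasoned that this should make the transition state costly and late, with substantial charge on the leaving bromine.

The drawing shows a ring closure in which an amine drives out bromide from its own chain.

Let us read the drawing together. In the reactant, N4 bears a methyl group, a carbon carrying a ring with two chlorines, and a chain of four carbons that ends in C9, which carries Br1. In the product, N4 bears a positive formal charge and Br1 stands apart as bromide. N4-C9 forms and C9-Br1 breaks. The product carries a ring of five atoms, made of four carbons and one nitrogen. The reactant also holds a second nitrogen, a secondary amine, and neither it nor the hydroxyl groups appear among the bonds that change.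

The forecaster reasoned that the tether of four carbons should keep the lone pair of N4 close to C9, at a small price in entropy. The forecaster expected a five-membered closure to be fast and bromide to leave well. It thought that a primary carbon like C9 should be open to attack from the back side. Against that, it expected the large group on N4 to add some cost. It also expected the chlorines on the neighbouring ring to reduce the nucleophilicity of N4 slightly. The forecaster judged that the helpful features should offset some of the cost of separating the charges. The forecaster expected C9-Br1 to be stretched well beyond its normal length at the saddle point. It expected N4-C9 to be largely formed but long there.

Now the calculation.

OrbMol v2 (a neural network potential) produced the structures and energies.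

The zero is the minimum at the start of the path, in gas-phase free energy (low modes after Grimme, at 298 K and 1 atm).

The step comes with a barrier of 28.3 kcal/mol. The blind forecast of 24.0 kcal/mol for the barrier lies 4.3 kcal/mol under the calculated value. For the step as a whole there is an 11.2 kcal/mol reaction energy from the first minimum to the last, the products lying together as an ion pair. The barrier is that of a single starting conformer.

Next, the two changing bonds. The Wiberg bond orders stem from GFN2-xTB. The calculation assigns them a bond order of 0.33 for N4-C9 in the transition state and a bond order of 0.55 for C9-Br1. By bond order, N4-C9 is less fully formed, and the saddle point earlier, than the forecaster expected.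

Now their lengths, beginning with the new bond. The product holds N4-C9 at 1.53 Å at the end of the path. The computed saddle point shows N4-C9 measuring 2.05 Å in the transition state. The guess of 2.08 Å for N4-C9 is 0.03 Å longer than the calculated value.

The bond to bromine remains. The reactant holds C9-Br1 at 1.95 Å at the reactant end. The saddle point, set beside it, shows C9-Br1 at 2.48 Å in the transition structure. The guess of 2.55 Å for C9-Br1 is 0.07 Å longer than the calculated value. The potential imitates ωB97M-V with def2-TZVPD. The uphill reaction energy belongs to the gas phase. A polar solvent stabilises the ammonium and bromide ions, and there such a ring closure runs downhill.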